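Two bonds have to be made in `C/[N+:3]([O-:6])=[CH:8]/c1cccc(Cl)c1.FC(F)C[C:5]#[CH:4]>>C[N:3]1[O:6][CH:4]=[C:5](CC(F)F)[C@@H:8]1c1cccc(Cl)c1`: C8-C5 and O6-C4. No bond breaks outright in the drawing: C8-N3 drops to a single bond, and C5-C4 goes from triple to double. As drawn, from left to right, this step is a 1,3-dipolar cycloaddition of a nitrone to an alkyne.

What has to be known about the partners? On one side, C8 carries the chlorophenyl ring and is double-bonded to N3, which holds the methyl group and O6. On the other, C4 is the alkyne end with its hydrogen, and C5 carries the difluoroethyl chain. So C8 is joined to C5 and O6 to C4, and the product is a five-membered ring of N3, O6, C4, C5 and C8.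

Before any barrier is quoted, a sceptic asks where the structures come from. The saddle point, at which the reacting atoms form a ring of five atoms, and the minima on both sides were optimised at B3LYP-D3(BJ)/def2-SVP in gas phase; every other level here is a single point on those geometries. How high does the saddle point stand above the separated molecules? And how much does that number depend on the level used for the energy? Energies are given in electronic energy at B3LYP-D3(BJ)/def2-SVP in the gas phase and a barrier is counted from the separated molecules, unless something else is named.

The shifts come before the barriers, and the level with the same basis set comes first: going from B3LYP-D3(BJ)/def2-SVP to B3LYP/def2-SVP//B3LYP-D3(BJ)/def2-SVP, in electronic energy in the gas phase, raises the barrier, counted from the separated molecules, by 9.7 kcal/mol. For the other single point, with its own functional and basis set, going from B3LYP-D3(BJ)/def2-SVP to PBE0-D3(BJ)/def2-TZVP//B3LYP-D3(BJ)/def2-SVP, in electronic energy in the gas phase, raises the barrier, counted from the separated molecules, by 4.2 kcal/mol. A shift is only a difference, and the reader still has to ask for the barriers themselves. Keeping the structures of the saddle point and of the minima on both sides as B3LYP-D3(BJ)/def2-SVP gave them, the barrier in electronic energy above the separated molecules in the gas phase is 9.2 kcal/mol at B3LYP-D3(BJ)/def2-SVP, 18.9 kcal/mol at B3LYP/def2-SVP and 13.4 kcal/mol at PBE0-D3(BJ)/def2-TZVP.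

One question remains: what energy separates the product from the two reactants? The calculation gives a -47.0 kcal/mol reaction energy at B3LYP-D3(BJ)/def2-SVP in the gas phase, in electronic energy, between the separate, relaxed molecules of the two sides. The first single point brings a -38.5 kcal/mol reaction energy at B3LYP/def2-SVP//B3LYP-D3(BJ)/def2-SVP in the gas phase, in electronic energy, between the separate, relaxed molecules of the two sides. The second brings a -47.1 kcal/mol reaction energy at PBE0-D3(BJ)/def2-TZVP//B3LYP-D3(BJ)/def2-SVP in the gas phase, in electronic energy, between the separate, relaxed molecules of the two sides.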